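I start at the reactant end of the path, with the two partners exactly as drawn. I write the step down: `C[C:6]#[N+:4][S-:7].CC(=O)O[C:5]1=[CH:2]CCC1>>CC(=O)O[C@@:5]12CCC[C@@H:2]1[C:6](C)=[N:4][S:7]2`

As drawn, from left to right, this step is a 1,3-dipolar cycloaddition of a nitrile sulfide to an alkene.

I take the left partner. C6 carries a methyl group and is triple-bonded to N4. N4 is bonded to S7. N4 bears the formal positive charge and S7 the formal negative one. So the reacting chain runs C6, N4, S7, and its two ends are C6 and S7.

Now the right partner. It is a five-membered carbon ring with one double bond, between C5 and C2. C5 carries the oxygen of the ester group. C2 carries one hydrogen. The other three ring atoms are methylene groups.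

I match ends to ends by the labels. C6 goes to C2. S7 goes to C5. Two bonds form: C6-C2 and S7-C5. C2-C5 drops to a single bond. C6-N4 is drawn triple on the left and double on the right. The product as drawn holds two five-membered rings that share one bond. There, C5 carries the ester oxygen and S7, and C2 keeps its hydrogen and is bonded to C6. No formal charges remain on the right.

The drawing gives me no energy and no place for the saddle point on the path. For those I turn to the calculation. I fix my terms. Unless something else is named, an energy here is an electronic energy at B3LYP-D3(BJ)/def2-SVP in the gas phase, and a barrier is counted from the complex of the two partners. Bond orders are Wiberg bond orders in the IAO basis and charges are IAO charges.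

I commit to two bonds to watch, C6-C2 and S7-C5. What are their lengths and bond orders on the climb, and what is the energy there? 26% into the stretch of the path in which the bonds change, the electronic energy at B3LYP-D3(BJ)/def2-SVP in the gas phase stands at 18.8 kcal/mol above the complex of the two partners; C6-C2 is 2.14 Å long (bond order 0.32), S7-C5 is 2.85 Å long (0.21).

Where does the transition state lie? The transition state lies at 27% of the stretch of the path in which the bonds change. Judged by how far the bond changes have come, the transition state is early.

How high is it? The calculation gives a barrier of 18.7 kcal/mol in electronic energy above the complex of the two partners at B3LYP-D3(BJ)/def2-SVP in the gas phase, and beside it stands a barrier of 21.4 kcal/mol in electronic energy above the complex of the two partners at ωB97M-V/def2-TZVP//B3LYP-D3(BJ)/def2-SVP in the gas phase. The path has a single stage.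

I go on along the path and look at C6-C2 and S7-C5 again. What are their lengths and bond orders now? 99% into the stretch of the path in which the bonds change, the electronic energy at B3LYP-D3(BJ)/def2-SVP in the gas phase stands at 24.4 kcal/mol below the complex of the two partners; C6-C2 is 1.52 Å long (bond order 0.97), S7-C5 is 2.06 Å long (0.85).

The point at 99% of that stretch is not the path's end: its energy stands 8.3 kcal/mol above the minimum at the product end of the path. The step has a reaction energy in electronic energy between the minima at the two ends of the path at B3LYP-D3(BJ)/def2-SVP in the gas phase that comes to -32.7 kcal/mol. With the geometries unchanged, a better level, ωB97M-V/def2-TZVP, gives this step a reaction energy of -42.8 kcal/mol.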